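`CCC(=O)[C:8]1=[CH:5][CH:3]=[CH:10][CH2:7][S:6](=O)(=O)[CH2:9]1`

The reactant is a seven-membered ring. Sulfur S6 carries two oxygens and stands between two methylene carbons, C7 and C9. Those carbons hang on the two ends of the ring's diene: C7 on C10, and C9 on C8. C8 also carries the ethyl ketone, so the carbonyl group sits right next to one of the carbons bonded to sulfur.

The step as drawn is `CCC(=O)[C:8]1=[CH:5][CH:3]=[CH:10][CH2:7][S:6](=O)(=O)[CH2:9]1>>CCC(=O)[C:8](/[CH:5]=[CH:3]\[CH:10]=[CH2:7])=[CH2:9].O=[S:6]=O`.

As drawn, from left to right, this step is a cheletropic loss of sulfur dioxide from a 2,7-dihydrothiepine 1,1-dioxide to a hexa-1,3,5-triene whose middle double bond is cis along the chain.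

C7-S6 and C9-S6 break, and the sulfur leaves with its two oxygens. C7-C10, C3-C5 and C8-C9 each rise to a double bond, while C10-C3 and C5-C8 each drop to a single bond.

From the structures one would expect the sulfone to be a stable group. Breaking two carbon-sulfur bonds at once should cost real energy before the growing conjugation repays it. The forecaster reasoned that the floppy ring would offer little help. The forecaster judged that the ketone on C8 would give the cleavage no direct assistance. It expected a step that would need heating and no catalyst.

For the energy balance, the forecaster reasoned that two carbon-sulfur sigma bonds would be traded for one further carbon-carbon pi bond plus a very stable sulfur dioxide molecule. The longer conjugated chain should help as well, but the loss of two sigma bonds for one pi bond should hold the gain back. The forecaster expected the products to lie under the reactant in electronic energy.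

The level is ωB97M-V/def2-TZVP//B3LYP-D3(BJ)/def2-SVP in the gas phase and the energies are given in electronic energy, unless something else is named; a barrier is counted from the reactant at its lowest located minimum.

For the climb to the saddle point, the calculation has a barrier of 37.1 kcal/mol in electronic energy above the reactant at its lowest located minimum at ωB97M-V/def2-TZVP//B3LYP-D3(BJ)/def2-SVP in the gas phase. On that height, the blind forecast of 30.0 kcal/mol for the barrier in electronic energy above the reactant at its lowest located minimum at ωB97M-V/def2-TZVP//B3LYP-D3(BJ)/def2-SVP in the gas phase lies 7.1 kcal/mol under the calculated value.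

Where does the count start? The path has a starting point of its own, and from it the saddle point stands at a barrier of 37.1 kcal/mol in electronic energy above the minimum at the reactant end of the path at ωB97M-V/def2-TZVP//B3LYP-D3(BJ)/def2-SVP in the gas phase.

What happens with the geometries kept and the method changed? Across the methods, the barrier in electronic energy above the reactant at its lowest located minimum in the gas phase, always with the saddle point and the minima on both sides as optimised at B3LYP-D3(BJ)/def2-SVP, comes to 20.5 kcal/mol at B3LYP-D3(BJ)/def2-SVP, 25.3 kcal/mol at B3LYP-D3(BJ)/def2-TZVP, 31.5 kcal/mol at ωB97X-D/6-311+G(d,p), 36.0 kcal/mol at ωB97X-D/def2-TZVP and 37.1 kcal/mol at ωB97M-V/def2-TZVP. Set against the level of the geometries, going from B3LYP-D3(BJ)/def2-SVP to B3LYP-D3(BJ)/def2-TZVP//B3LYP-D3(BJ)/def2-SVP, in electronic energy in the gas phase, raises the barrier, counted from the reactant at its lowest located minimum, by 4.8 kcal/mol. Another method brings two figures of its own: going from B3LYP-D3(BJ)/def2-SVP to ωB97X-D/6-311+G(d,p)//B3LYP-D3(BJ)/def2-SVP, in electronic energy in the gas phase, raises the barrier, counted from the reactant at its lowest located minimum, by 11.0 kcal/mol, and going from B3LYP-D3(BJ)/def2-SVP to ωB97X-D/def2-TZVP//B3LYP-D3(BJ)/def2-SVP, in electronic energy in the gas phase, raises the barrier, counted from the reactant at its lowest located minimum, by 15.5 kcal/mol.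

Where does the step lead? The path ends with a reaction energy in electronic energy between the minima at the two ends of the path at ωB97M-V/def2-TZVP//B3LYP-D3(BJ)/def2-SVP in the gas phase that comes to 23.2 kcal/mol. The free products show a reaction energy in electronic energy between the separate, relaxed molecules of the two sides at ωB97M-V/def2-TZVP//B3LYP-D3(BJ)/def2-SVP in the gas phase that comes to 23.4 kcal/mol. The geometry's own method reports a reaction energy in electronic energy between the minima at the two ends of the path at B3LYP-D3(BJ)/def2-SVP in the gas phase that comes to 14.3 kcal/mol. The blind forecast of -6.0 kcal/mol for the reaction energy in electronic energy between the separate, relaxed molecules of the two sides at ωB97M-V/def2-TZVP//B3LYP-D3(BJ)/def2-SVP in the gas phase lies 29.4 kcal/mol under the calculated value.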